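Which bonds have to be made and broken in the step `C[N:1](N)[C:2](C)(C)[C:9](=O)[OH:6]>>C[N:1](N)[C:9](=O)[C:2](C)(C)[OH:6]`, and what does the barrier of this step come to? Sorted by what happens to the bonds, this step stands with steps that start from one molecule, from two public data sets, recomputed at one level, in which likewise a carbon-nitrogen bond forms, a carbon-oxygen bond forms, a carbon-nitrogen bond breaks and a carbon-oxygen bond breaks. In the steps of one class the same bonds change and the same ones share an atom; the members have at most 9 non-hydrogen atoms. N1-C9 and C2-O6 form, while C9-O6 and C2-N1 break. The reactant is one neutral molecule, a carboxylic acid that carries a hydrazine unit on the carbon next to the carboxyl group. N1 is the substituted nitrogen of that unit: it bears a methyl group, an amino group and C2. C2 bears N1, two methyl groups and C9, and it has no hydrogen of its own. C9 is the carboxyl carbon, with a doubly bonded oxygen and the hydroxyl oxygen O6, which bears the acidic hydrogen. The four reacting atoms lie along one chain as drawn: N1 on C2, C2 on C9, C9 on O6. At the saddle point the reacting atoms form a ring of four atoms. The product is a hydrazide of a tertiary alcohol: the new N1-C9 bond gives an amide link, in which C9 bears N1 and its doubly bonded oxygen, and the new C2-O6 bond gives C2 a hydroxyl group beside its two methyl groups. Measured from the minimum at the reactant end of the path, the two barriers share one level, B3LYP-D3(BJ)/def2-SVP, which also gave geometries and harmonic frequencies; the gas counts as ideal, 1 atm, 298.15 K; in this class one molecule passes through the saddle point. The Gibbs free energy of activation is the electronic barrier plus the changes in zero-point energy and thermal enthalpy, plus the entropy term, which is minus the temperature times the change in entropy. The electronic barrier of this step, 74.7 kcal/mol, becomes 71.2 kcal/mol in free energy: the correction amounts to -3.5 kcal/mol. 104 steps of the class are counted: their median correction is -4.1 kcal/mol, and four of five run from -5.5 kcal/mol to -2.4 kcal/mol; this step's correction lies inside that range. Taking 4.1 kcal/mol off the electronic barrier of each of these steps gave the one in free energy to within 1.7 kcal/mol in at least four cases in five: the margin to keep. 74.7 kcal/mol less 4.1 kcal/mol leaves 70.6 kcal/mol; computed: 71.2 kcal/mol; the gap, 0.6 kcal/mol, lies inside the margin.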